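`C/[N:4]=[C:2](C)/[CH:5]=[C:3](/C1CC1)[CH3:6]`

A: H6-N4 has to form and H6-C6 has to break, in this step: `C/[N:4]=[C:2](C)/[CH:5]=[C:3](/C1CC1)[CH3:6]>>C[NH:4]/[C:2](C)=[CH:5]\[C:3](C1CC1)=[CH2:6]`.

B: Which atoms hold H6 at the two ends?

A: In the reactant H6 sits on C6, a methyl carbon attached to C3. In the product it sits on N4, the former imine nitrogen.

B: And the atoms that lie between C6 and N4?

A: The chain runs from C6 through C3, C5 and C2 to N4. In the reactant, C5 is joined to C3 by a double bond and C2 to N4 by a double bond.

B: So what has to happen along that chain?

A: C6-C3 rises to a double bond, C5-C2 rises to a double bond, C3-C5 drops to a single bond, and C2-N4 drops to a single bond. In the product C6 is a methylene end on C3, and N4 carries the former H6, its methyl group and C2.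

B: Do the substituents take part: the methyl group on N4, the methyl group on C2, the cyclopropyl group on C3?

A: Their bonds are drawn alike on both sides. C5 also keeps its one hydrogen.

B: What name does the step carry?

A: The step drawn here, read from left to right, is a [1,5] sigmatropic shift of hydrogen from a methyl group, cis to the imine carbon and facing the lone pair of nitrogen, to the nitrogen of a 1-azadiene, giving a dienamine.

B: In what terms will you count energies and bond orders?

A: The setting, unless another is named: electronic energy, B3LYP-D3(BJ)/def2-SVP, the gas phase, with a barrier measured from the minimum at the reactant end of the path. By bond order is meant the Wiberg bond order in the IAO basis, by charge the IAO charge.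

B: Look at H6-N4 and H6-C6 on the climb: what do they measure, and at what energy?

A: Once 25% of the stretch of the path in which the bonds change lies behind, the electronic energy at B3LYP-D3(BJ)/def2-SVP in the gas phase has come to 13.2 kcal/mol above the minimum at the reactant end of the path; H6-N4 measures 1.69 Å (bond order 0.12), H6-C6 measures 1.12 Å (0.80).

B: Where does the transition state lie?

A: The transition state comes at 47% of the stretch of the path in which the bonds change. Judged by how far the bond changes have come at the transition state, 51% on average (under 40% early, over 60% late), the transition state is central; the per cent of the stretch says where it lies on the way, which is another measure. Along the path the bonds change in one stage.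

B: How high does it stand?

A: The calculation gives a barrier of 22.2 kcal/mol at B3LYP-D3(BJ)/def2-SVP in the gas phase, in electronic energy, above the minimum at the reactant end of the path. Beside it stands a barrier of 26.5 kcal/mol at ωB97M-V/def2-TZVP//B3LYP-D3(BJ)/def2-SVP in the gas phase, in electronic energy, above the minimum at the reactant end of the path.

B: And what do H6-N4 and H6-C6 measure past the transition state?

A: Once 98% of the stretch of the path in which the bonds change lies behind, the electronic energy at B3LYP-D3(BJ)/def2-SVP in the gas phase has come to 6.2 kcal/mol above the minimum at the reactant end of the path; H6-N4 measures 1.02 Å (bond order 0.82), H6-C6 measures 1.91 Å (0.06). From the point at 98% of that stretch the energy has 5.5 kcal/mol yet to fall to the minimum at the product end of the path. The calculation finds a reaction energy of 0.7 kcal/mol at B3LYP-D3(BJ)/def2-SVP in the gas phase, in electronic energy, between the minima at the two ends of the path.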